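Which groups sit on the reacting atoms in `CC[S:1]([CH2:4][CH3:7])=[N:9]S(=O)(=O)c1ccco1>>[CH2:7]=[CH2:4].CC[S:1][NH:9]S(=O)(=O)c1ccco1`?

As drawn, from left to right, this step is a syn elimination of a sulfilimine over five centres, the nitrogen taking the beta hydrogen, giving an alkene and a sulfenamide.

S1 carries two ethyl groups and a double bond to N9. One of these ethyl groups is the reacting one: C4 is its methylene carbon, bonded to S1, and C7 is its methyl carbon, with H7 among its three hydrogens. N9 carries a sulfonyl group, and the sulfonyl sulfur is bonded to a furan ring at the ring carbon next to the ring oxygen.

Which bonds change between these atoms? H7 passes from C7 to N9: H7-C7 breaks and H7-N9 forms. C4-S1 breaks as well, and C7-C4 rises to a double bond. The sulfur-nitrogen bond is drawn double in the reactant and single in the product.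

What are the two products? One is ethene, made of C4 and C7 with two hydrogens on each. The other is the sulfenamide, in which S1 bears one ethyl group and a single bond to N9, and N9 bears the former H7 and the sulfonyl group.

Barriers are told in electronic energy, at B3LYP-D3(BJ)/def2-SVP; the zero of every barrier is the reactant at its lowest located minimum; every structure stays as optimised in the gas phase; a solvent model changes the energy alone.

For this step the calculation gives a barrier of 23.2 kcal/mol in the gas phase and of 27.7 kcal/mol in a conductor-like polarizable continuum model of acetonitrile: the change of medium shifts the barrier by +4.5 kcal/mol.

In the class as counted, 95 steps, the median of the shifts is +3.5 kcal/mol, and +1.3 kcal/mol to +4.6 kcal/mol is the span of eight in ten; this step belongs to those counted and lies within that span.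

Turning to a further step of this class, the estimate of the barrier in the conductor-like model of acetonitrile is the value in the gas phase plus 3.5 kcal/mol, the margin being 2.2 kcal/mol, the span's greatest distance from the median; the margin is on the shift alone, not on how true the continuum model is; more than half of the median shift is margin here (2.2 kcal/mol of 3.5 kcal/mol): the direction carries to a further step, the size much less so.

For the step at hand, 23.2 kcal/mol plus 3.5 kcal/mol gives 26.7 kcal/mol; computed in the conductor-like model of acetonitrile, the barrier is 27.7 kcal/mol; the two lie 1.0 kcal/mol apart, inside the margin; the barrier in the gas phase, left as it is, lies 4.5 kcal/mol from the value computed in the conductor-like model of acetonitrile. B3LYP-D3(BJ)/def2-SVP puts this step's gas-phase barrier too low: on the same geometries ωB97M-V/def2-TZVP gives 34.8 kcal/mol.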